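Bonds to make and break, reading from `Fc1ccc(/[CH:8]=[CH:5]/[CH2:3][O:6][C:7](C(F)(F)F)=[NH:1])cc1>>Fc1ccc([C@H:8]([NH:1][C:7](C(F)(F)F)=[O:6])[CH:5]=[CH2:3])cc1`: N1-C8 has to form and O6-C3 has to break. As drawn, from left to right, this step is a [3,3]-sigmatropic rearrangement of an allylic imidate to an amide (the Overman type).

Left side first. C7 is the imidate carbon: double-bonded to N1, single-bonded to O6, and carrying a trifluoromethyl group. N1 has one hydrogen on it. O6 links C7 to C3, a methylene carbon, and C3 is bonded to C5. C5 and C8 share a double bond, drawn trans, and each of them has one hydrogen. C8 also carries a phenyl ring with a fluorine para to the chain. The six reacting atoms lie in one open chain, N1, C7, O6, C3, C5, C8, so N1 and C8 are its two ends and O6-C3 is its central bond.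

Right side now. The molecule is an amide: C7-O6 rises to a double bond and N1-C7 drops to a single bond. N1 is bonded to C7, C8 and one hydrogen. At the allyl part, C3-C5 rises to a double bond and C5-C8 drops to a single bond, which leaves a vinyl group on C8 with C3 as its methylene end. C3 is a saturated carbon on the left and an alkene carbon on the right, and C8 is the reverse. In the product C8 has four different substituents, namely hydrogen, N1, C5 and the fluorinated phenyl ring, and it is drawn with one defined configuration.

Electronic energies in the gas phase are used throughout; reaction energies are differences between the reactant and the product, each at its lowest located minimum; the geometries come from B3LYP-D3(BJ)/def2-SVP and stay the same at both levels. For this step the calculation gives a reaction energy of -14.9 kcal/mol at B3LYP-D3(BJ)/def2-SVP and of -14.0 kcal/mol at ωB97M-V/def2-TZVP: a shift of +0.9 kcal/mol. Within the class, over 279 counted steps, the same change of level shifts the reaction energy by +2.6 kcal/mol in the median, by +0.6 kcal/mol to +4.7 kcal/mol in eight of ten; this step is among those counted and lies inside that span. Given a further step of the class, the class's rule gives its reaction energy at ωB97M-V/def2-TZVP as the one at B3LYP-D3(BJ)/def2-SVP plus 2.6 kcal/mol; the margin is 2.1 kcal/mol, that span's farthest reach from its median; the margin tells how well the one level can stand in for the other in this class, not how accurate either is. Applied to this step, the rule turns -14.9 kcal/mol into -12.3 kcal/mol (plus 2.6 kcal/mol); at ωB97M-V/def2-TZVP the calculation gives -14.0 kcal/mol, a gap of 1.7 kcal/mol, inside the margin.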